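`CC[C:5](C(=O)OC)=[N+:8]=[N-:1].Cl[C:3]#[CH:2]`

C5 is the carbon end of the diazo group and carries an ethyl group and an ester group; N8 stands next to it, and N1 is the terminal nitrogen. The alkyne has the chlorine on C3 and a hydrogen on C2. The step as drawn is `CC[C:5](C(=O)OC)=[N+:8]=[N-:1].Cl[C:3]#[CH:2]>>CC[C@@:5]1(C(=O)OC)[N:8]=[N:1][CH:2]=[C:3]1Cl`. The step drawn here, read from left to right, is a 1,3-dipolar cycloaddition of a diazo compound to an alkyne. The bonds C5-C3 and N1-C2 form. The ring of the product holds five atoms, C5, N8, N1, C2 and C3, and C5 bears the ethyl group, the ester group and two ring bonds.

From the structures one would expect the ester group on C5 to lower the energy of the diazo compound by delocalizing charge from that carbon, and that would make the barrier somewhat taller. The quaternary center built at C5 and the substitution at C3 should add to the cost of reaching the transition state. The forecaster reasoned that the exchange of two pi bonds for two sigma bonds would make the step downhill, and that the release of the charge separation in the dipole would add to the gain. The forecaster argued that the saturated C5 in the product ring would limit that gain.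

Unless the sentence names something else, read every energy as electronic energy at ωB97M-V/def2-TZVP on geometries from B3LYP-D3(BJ)/def2-SVP in the gas phase and every barrier as measured from the separated molecules. The calculation finds a barrier that comes to 17.1 kcal/mol above the separated molecules, in electronic energy at ωB97M-V/def2-TZVP//B3LYP-D3(BJ)/def2-SVP in the gas phase. On the height of this barrier, the blind forecast of 18.0 kcal/mol for the barrier in electronic energy above the separated molecules at ωB97M-V/def2-TZVP//B3LYP-D3(BJ)/def2-SVP in the gas phase proved 0.9 kcal/mol too high, which counts as a hit.

The geometries can stay in place while the method changes: on the geometries optimised at B3LYP-D3(BJ)/def2-SVP, the saddle point's and those of the minima on both sides, the barrier in electronic energy above the separated molecules in the gas phase comes to 13.0 kcal/mol at B3LYP-D3(BJ)/def2-SVP, 15.3 kcal/mol at M06-2X/6-31G(d), 12.6 kcal/mol at PBE0-D3(BJ)/def2-SVP, 15.6 kcal/mol at PBE0-D3(BJ)/def2-TZVP and 17.1 kcal/mol at ωB97M-V/def2-TZVP. Counted against the method of the geometries, from B3LYP-D3(BJ)/def2-SVP to M06-2X/6-31G(d)//B3LYP-D3(BJ)/def2-SVP the barrier, counted from the separated molecules, rises by 2.3 kcal/mol; both barriers are in electronic energy in the gas phase. Next, from B3LYP-D3(BJ)/def2-SVP to PBE0-D3(BJ)/def2-SVP//B3LYP-D3(BJ)/def2-SVP the barrier, counted from the separated molecules, moves by 0.4 kcal/mol: the two values count as about the same; both barriers are in electronic energy in the gas phase. Then, from B3LYP-D3(BJ)/def2-SVP to PBE0-D3(BJ)/def2-TZVP//B3LYP-D3(BJ)/def2-SVP the barrier, counted from the separated molecules, rises by 2.6 kcal/mol; both barriers are in electronic energy in the gas phase.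

Solvent enters last. With acetonitrile as the medium, the barrier, counted from the separated molecules, rises by 1.2 kcal/mol on the way from the gas phase into a conductor-like polarizable continuum model of acetonitrile, at B3LYP-D3(BJ)/def2-SVP, in electronic energy. In the second model of that solvent, the barrier, counted from the separated molecules, moves by 0.0 kcal/mol on the way from the gas phase into the SMD (solvation model based on density) continuum model of acetonitrile, at B3LYP-D3(BJ)/def2-SVP, in electronic energy: the two values count as about the same. For toluene, the barrier, counted from the separated molecules, moves by 0.7 kcal/mol on the way from the gas phase into a conductor-like polarizable continuum model of toluene, at B3LYP-D3(BJ)/def2-SVP, in electronic energy: the two values count as about the same. In the second model of toluene, the barrier, counted from the separated molecules, moves by 0.1 kcal/mol on the way from the gas phase into the SMD (solvation model based on density) continuum model of toluene, at B3LYP-D3(BJ)/def2-SVP, in electronic energy: the two values count as about the same.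

The step leads on to the product ring. The path closes with a -49.6 kcal/mol reaction energy between the minima at the two ends of the path, in electronic energy at ωB97M-V/def2-TZVP//B3LYP-D3(BJ)/def2-SVP in the gas phase. The same pair of minima shows a -45.2 kcal/mol reaction energy between the minima at the two ends of the path, in electronic energy at B3LYP-D3(BJ)/def2-SVP in the gas phase. The step comes to a -53.5 kcal/mol reaction energy between the separate, relaxed molecules of the two sides, in electronic energy at ωB97M-V/def2-TZVP//B3LYP-D3(BJ)/def2-SVP in the gas phase. The blind forecast of -37.0 kcal/mol for the reaction energy in electronic energy between the separate, relaxed molecules of the two sides at ωB97M-V/def2-TZVP//B3LYP-D3(BJ)/def2-SVP in the gas phase proved 16.5 kcal/mol too high.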